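`C[c:1]1[cH:6]c(O)n[nH:4]1`

Look at the ring of atoms in which the bonds change: at the saddle point the reacting atoms C1, H6 and C6 form a ring of three atoms. Where does that ring come from? Read the reactant `C[c:1]1[cH:6]c(O)n[nH:4]1`. It is a five-membered ring with two nitrogen atoms next to each other. C1 carries the methyl group and is bonded to N4, which bears a hydrogen. Its other neighbour in the ring is C6, which holds H6. Beyond C6 comes the carbon with the hydroxyl group.

Now read the product `C[C@H:1]1[C+:6]=C(O)[N-][NH:4]1`. The former H6 sits on C1, so C1-H6 forms and C6-H6 breaks. The hydrogen has moved from one carbon to the adjacent one. As drawn, C6 is left with a positive formal charge and the nitrogen next to N4 has a negative one.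

The geometries of the saddle point and of the minima on both sides were found at B3LYP-D3(BJ)/def2-SVP. What is open? How high is the climb for this hydrogen shift, and how much does that number move when other levels are applied to the same structures? You need a convention for that: energies are given in electronic energy at B3LYP-D3(BJ)/def2-SVP in the gas phase, unless something else is named, and a barrier is counted from the minimum at the reactant end of the path.

Take the barriers, one level after another. The calculation gives a barrier of 83.3 kcal/mol in electronic energy above the minimum at the reactant end of the path at B3LYP-D3(BJ)/def2-SVP in the gas phase. With the same functional and the correction term left off, you get a barrier of 83.4 kcal/mol in electronic energy above the minimum at the reactant end of the path at B3LYP/def2-SVP//B3LYP-D3(BJ)/def2-SVP in the gas phase. The next functional gives a barrier of 84.0 kcal/mol in electronic energy above the minimum at the reactant end of the path at M06-2X/def2-TZVP//B3LYP-D3(BJ)/def2-SVP in the gas phase. The last one gives a barrier of 81.1 kcal/mol in electronic energy above the minimum at the reactant end of the path at ωB97M-V/def2-TZVP//B3LYP-D3(BJ)/def2-SVP in the gas phase.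

And where does the path end? The calculation gives a reaction energy of 81.7 kcal/mol in electronic energy between the minima at the two ends of the path at B3LYP-D3(BJ)/def2-SVP in the gas phase. Next comes a reaction energy of 81.9 kcal/mol in electronic energy between the minima at the two ends of the path at B3LYP/def2-SVP//B3LYP-D3(BJ)/def2-SVP in the gas phase. Then you find a reaction energy of 83.8 kcal/mol in electronic energy between the minima at the two ends of the path at M06-2X/def2-TZVP//B3LYP-D3(BJ)/def2-SVP in the gas phase. The fourth value is a reaction energy of 80.8 kcal/mol in electronic energy between the minima at the two ends of the path at ωB97M-V/def2-TZVP//B3LYP-D3(BJ)/def2-SVP in the gas phase.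

Now the shifts of the barrier, in the same order of levels. Going from B3LYP-D3(BJ)/def2-SVP to B3LYP/def2-SVP//B3LYP-D3(BJ)/def2-SVP, in electronic energy in the gas phase, moves the barrier, counted from the minimum at the reactant end of the path, by 0.1 kcal/mol, which counts as about the same. Going from B3LYP-D3(BJ)/def2-SVP to M06-2X/def2-TZVP//B3LYP-D3(BJ)/def2-SVP, in electronic energy in the gas phase, moves the barrier, counted from the minimum at the reactant end of the path, by 0.6 kcal/mol, which counts as about the same. Going from B3LYP-D3(BJ)/def2-SVP to ωB97M-V/def2-TZVP//B3LYP-D3(BJ)/def2-SVP, in electronic energy in the gas phase, lowers the barrier, counted from the minimum at the reactant end of the path, by 2.2 kcal/mol.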